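`COC(=O)c1ccc(/[CH:1]=[CH:5]/[CH2:8][N:4]=[N+:6]=[N-:9])cc1`

N9-C1 and N4-C8 are the two bonds to look for in the reaction as drawn: `COC(=O)c1ccc(/[CH:1]=[CH:5]/[CH2:8][N:4]=[N+:6]=[N-:9])cc1>>COC(=O)c1ccc([C@@H:1]([CH:5]=[CH2:8])[N:9]=[N+:6]=[N-:4])cc1`.

As drawn, from left to right, this step is a [3,3]-sigmatropic shift of an allylic azide (Winstein rearrangement).

What is the molecule on the left? It is a methyl benzoate whose ring carries, at the position opposite the ester group, a three-carbon chain attached through C1. C1 is joined to C5 by a double bond, drawn trans. C8 is a methylene carbon, and it holds the azide through N4. The azide is a chain of three nitrogens: N4, then N6 with the formal positive charge, then N9 at the end with the formal negative charge.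

What is the molecule on the right? It is an isomer of the reactant, again a methyl benzoate with one substituent opposite the ester group. C1 has four different partners here: the ring, a hydrogen, C5 and N9. It is a stereocentre, drawn with one configuration. C5 and C8 make up a vinyl group, with C8 as its methylene end. The azide hangs from N9, and N4 stands at its free end with the formal negative charge.

Which bonds are new and which are gone? N9-C1 forms, joining the terminal nitrogen of the azide to the carbon on the ring. N4-C8 breaks. C5-C1 drops to a single bond, and C8-C5 rises to a double bond.

What sits at the reacting atoms? The aryl group on C1 is the one substituent of the chain besides the azide; C5 and C8 carry hydrogens alone.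

The geometries come from B3LYP-D3(BJ)/def2-SVP and stay the same at both levels; electronic energies in the gas phase are used throughout; reaction energies are differences between the reactant and the product, each at its lowest located minimum. For this step the calculation gives a reaction energy of 4.5 kcal/mol at B3LYP-D3(BJ)/def2-SVP and of 2.6 kcal/mol at ωB97M-V/def2-TZVP; that is a shift of -1.9 kcal/mol. Over 108 counted steps of this class, the shift has a median of -1.6 kcal/mol, eight of ten from -2.5 kcal/mol to -0.5 kcal/mol; this step, one of those counted, lies inside that span. For a further step in this class, the reaction energy at ωB97M-V/def2-TZVP is estimated as the one at B3LYP-D3(BJ)/def2-SVP less 1.6 kcal/mol, allowing 1.1 kcal/mol (how far that span reaches from its median); what the margin covers is the shift's spread among the counted steps, not the error of either level. On this step: 4.5 kcal/mol less 1.6 kcal/mol gives 2.9 kcal/mol, where ωB97M-V/def2-TZVP gives 2.6 kcal/mol; the difference, 0.3 kcal/mol, is inside the margin.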